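`CC[CH:8]=[N+:3]=[N-:2].C[C:5]1=[CH:7]C1`

Bonds to make: C8-C5 and N2-C7; bonds to break outright: none, in `CC[CH:8]=[N+:3]=[N-:2].C[C:5]1=[CH:7]C1>>CC[C@@H:8]1[N:3]=[N:2][C@H:7]2C[C@@:5]12C`. As drawn, from left to right, this step is a 1,3-dipolar cycloaddition of a diazo compound to an alkene.

Taking the molecules one at a time. The diazo compound `CC[CH:8]=[N+:3]=[N-:2]` is diazopropane. C8 carries one hydrogen and an ethyl group and is double-bonded to N3. N3 bears the formal positive charge and is double-bonded to the terminal N2, which bears the formal negative charge. So C8, N3 and N2 make a chain of three atoms with C8 and N2 as its ends.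

The alkene `C[C:5]1=[CH:7]C1` is methylcyclopropene, a three-membered ring of C5, C7 and an unlabelled methylene carbon. The ring double bond runs between C5 and C7. C5 carries a methyl group and C7 carries one hydrogen.

The ends of the chain meet the ends of that double bond: C8 bonds to C5, the carbon with the methyl group, and N2 bonds to C7, the carbon with the hydrogen. C5-C7 drops to a single bond. C8-N3 drops to a single bond as well. N3-N2 is drawn double on both sides of the arrow.

New in the product is a ring of five atoms, C8, N3, N2, C7 and C5, fused to the three-membered ring along C5-C7, with the formal charges on N3 and N2 gone. C8 now bears its hydrogen, its ethyl group, N3 and C5. The product is drawn with a defined configuration at each of C8, C7 and C5.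

Both barriers are electronic energies in the gas phase, counted from the separated molecules, on geometries from B3LYP-D3(BJ)/def2-SVP. -1.0 kcal/mol: by so much this step's barrier moves from M06-2X/def2-TZVP, 11.2 kcal/mol, to ωB97M-V/def2-TZVP, 10.2 kcal/mol. For that change the class's median is -1.5 kcal/mol over 633 steps computed alike; eight of ten lie between -2.0 kcal/mol and -0.9 kcal/mol; this step lies inside that span. For a next step of this class computed alike: add the class's median to the barrier at M06-2X/def2-TZVP and allow for 0.6 kcal/mol: so near the sum came to the barrier at ωB97M-V/def2-TZVP in eight of ten or more of these steps. On this step itself 11.2 kcal/mol with the median added gives 9.7 kcal/mol, 0.5 kcal/mol from the 10.2 kcal/mol at ωB97M-V/def2-TZVP: within that allowance.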